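Let us begin with what is on the board. One partner is the carbonyl oxide `[CH2:2]=[O+:1][O-:6]`, with carbon C2 at one end of the chain, oxygen O1 in the middle and oxygen O6 at the other end. The other partner is an alkene, and we draw two of them: `[CH2:8]=[CH:4]c1ccccc1F` and `[CH2:8]=[CH:4]C(C)(C)C`. In both alkenes the group sits on C4 and the methylene end is C8. The step as drawn for the 2-fluorophenyl case is `[CH2:2]=[O+:1][O-:6].Fc1ccccc1[CH:4]=[CH2:8]>>Fc1ccccc1[C@@H:4]1[CH2:2][O:1][O:6][CH2:8]1`. Two bonds form, C2-C4 and O6-C8. The product is a five-membered ring with two adjacent oxygens. The one thing we change is the group on C4, which is 2-fluorophenyl in one member and tert-butyl in the other. C4 is one end of the new bond C2-C4, and the change stands right on that reacting atom.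

The forecaster pictured the carbonyl oxide as an electrophilic dipole. The forecaster reasoned that a phenyl ring would spread the character developing at C4 over the ring. It expected the ortho fluorine to blunt the nucleophilicity of the alkene slightly. The forecaster judged that conjugation at C4 would still outweigh that. It reasoned that the tert-butyl group could delocalize nothing and that its methyl groups would get in the way of C2 on the approach to C4. The forecaster concluded that the 2-fluorophenyl alkene would have the lower barrier, and that the gap would be clear.

The level is ωB97M-V/def2-TZVP//B3LYP-D3(BJ)/def2-SVP in the gas phase and the energies are given in electronic energy, unless something else is named; a barrier is counted from the separated molecules. On the ranking of the two members, the blind forecast that the 2-fluorophenyl member would have the lower barrier holds: the barrier in electronic energy above the separated molecules at ωB97M-V/def2-TZVP//B3LYP-D3(BJ)/def2-SVP in the gas phase for the 2-fluorophenyl member, -4.2 kcal/mol, is lower than that for the tert-butyl member, -0.2 kcal/mol. The blind forecast of 2.5 kcal/mol for the gap by which the 2-fluorophenyl member would lie below the other, both barriers taken in electronic energy above the separated molecules at ωB97M-V/def2-TZVP//B3LYP-D3(BJ)/def2-SVP in the gas phase, came out 1.5 kcal/mol too small, which counts as a hit. In the calculation, the barrier in electronic energy above the separated molecules at ωB97M-V/def2-TZVP//B3LYP-D3(BJ)/def2-SVP in the gas phase of the 2-fluorophenyl member lies 4.0 kcal/mol below that of the tert-butyl member.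

Now we go to the transition states, and we begin at C4, where the group sits. C2-C4 at the transition state of the 2-fluorophenyl member, 2.51 Å, is longer than that bond at the transition state of the tert-butyl member, 2.45 Å. Then we look at the methylene end of the alkene. O6-C8 at the transition state of the tert-butyl member, 2.38 Å, is longer than that bond at the transition state of the 2-fluorophenyl member, 2.30 Å. To speak of how far each bond has come, we fix our terms: by bond order is meant the Wiberg bond order in the IAO basis, by charge the IAO charge, at B3LYP-D3(BJ)/def2-SVP. Taking the members in turn, O6-C8 and C2-C4 are about equally far along at the transition state of the 2-fluorophenyl member, and C2-C4 and O6-C8 are about equally far along at the transition state of the tert-butyl member. On the position along the path, the transition state is early in both members. The two members are about the same in the charge on C2, the charge on O6 and the charge on C4, all at the transition state. The methylene carbon C8 has a charge of -0.20 e on C8 at the transition state of the 2-fluorophenyl member, beside a charge of -0.22 e on C8 at the transition state of the tert-butyl member. We look across to the product, and the reaction energy in electronic energy between the separate, relaxed molecules of the two sides at ωB97M-V/def2-TZVP//B3LYP-D3(BJ)/def2-SVP in the gas phase for the tert-butyl member, -70.0 kcal/mol, and that for the 2-fluorophenyl member, -69.3 kcal/mol, are about the same.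

Does the O6-C8 distance at the transition state go along with the barrier in this pair?

In this pair the lower barrier in electronic energy above the separated molecules at ωB97M-V/def2-TZVP//B3LYP-D3(BJ)/def2-SVP in the gas phase goes with the shorter O6-C8 distance at the transition state.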